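`CC(=O)/[CH:8]=[N+:5](\C)[CH2-:9].C/[CH:6]=[CH:2]/C`

Which number do I quote as "the barrier" for this step, and how high is it?

Look first at what sits on the reacting atoms in the drawing. C8 carries an acetyl group and is doubly bonded to N5, which bears a methyl group and a formal positive charge. C9 is a methylene end on N5 with a formal negative charge. In the other molecule, C6 and C2 share a double bond, and each carries one methyl group. The whole reaction as drawn is `CC(=O)/[CH:8]=[N+:5](\C)[CH2-:9].C/[CH:6]=[CH:2]/C>>CC(=O)[C@@H:8]1[N:5](C)[CH2:9][C@@H:2](C)[C@@H:6]1C`. The bonds C8-C6 and C9-C2 form. The product is a five-membered ring.

As drawn, from left to right, this step is a 1,3-dipolar cycloaddition of an azomethine ylide to an alkene.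

From these structures the forecaster reasoned that the acetyl group would spread the charge of the ylide and lower the energy of the starting dipole. That lowering should raise the barrier. The two methyl groups of the alkene were expected to raise it further through contact with the approaching ylide ends. They were also expected to offer no polar help. For the overall energy, the forecaster reasoned that two new carbon-carbon sigma bonds would replace one alkene pi bond and the weak, charge-separated pi system of the ylide. It expected the lost conjugation of the acetyl group and the three adjacent substituted ring carbons to take back a part of that gain. The forecaster concluded that the step should have a barrier somewhat above that of an activated alkene partner and should run strongly downhill.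

Now for your number, which needs a convention: the level is ωB97M-V/def2-TZVP//B3LYP-D3(BJ)/def2-SVP in the gas phase, the energies are given in electronic energy and a barrier is counted from the separated molecules, unless something else is named. The calculation finds a barrier of 6.7 kcal/mol above the separated molecules, in electronic energy at ωB97M-V/def2-TZVP//B3LYP-D3(BJ)/def2-SVP in the gas phase. On the height of the climb, the blind forecast of 15.0 kcal/mol for the barrier in electronic energy above the separated molecules at ωB97M-V/def2-TZVP//B3LYP-D3(BJ)/def2-SVP in the gas phase came out 8.3 kcal/mol too high.

Your phrase "the barrier" also leaves the level of theory open, so let us go through that choice. With the saddle point and the minima on both sides kept as optimised at B3LYP-D3(BJ)/def2-SVP, the barrier in electronic energy above the separated molecules in the gas phase comes to 2.7 kcal/mol at B3LYP-D3(BJ)/def2-SVP, 7.1 kcal/mol at M06-2X/def2-TZVP, 4.3 kcal/mol at PBE0-D3(BJ)/def2-TZVP, 6.0 kcal/mol at ωB97X-D/6-311+G(d,p) and 6.7 kcal/mol at ωB97M-V/def2-TZVP. Taking the shifts one at a time, set against B3LYP-D3(BJ)/def2-SVP, PBE0-D3(BJ)/def2-TZVP//B3LYP-D3(BJ)/def2-SVP raises the barrier, counted from the separated molecules, by 1.6 kcal/mol; both barriers are in electronic energy in the gas phase. In the same way, set against B3LYP-D3(BJ)/def2-SVP, ωB97X-D/6-311+G(d,p)//B3LYP-D3(BJ)/def2-SVP raises the barrier, counted from the separated molecules, by 3.3 kcal/mol; both barriers are in electronic energy in the gas phase. Likewise, set against B3LYP-D3(BJ)/def2-SVP, M06-2X/def2-TZVP//B3LYP-D3(BJ)/def2-SVP raises the barrier, counted from the separated molecules, by 4.4 kcal/mol; both barriers are in electronic energy in the gas phase.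

Finally, consider where the step leads. The path shows a reaction energy that comes to -37.2 kcal/mol between the minima at the two ends of the path, in electronic energy at B3LYP-D3(BJ)/def2-SVP in the gas phase. It also shows a reaction energy that comes to -46.4 kcal/mol between the minima at the two ends of the path, in electronic energy at ωB97M-V/def2-TZVP//B3LYP-D3(BJ)/def2-SVP in the gas phase. The step has a reaction energy that comes to -59.6 kcal/mol between the separate, relaxed molecules of the two sides, in electronic energy at ωB97M-V/def2-TZVP//B3LYP-D3(BJ)/def2-SVP in the gas phase. The blind forecast of -46.0 kcal/mol for the reaction energy in electronic energy between the separate, relaxed molecules of the two sides at ωB97M-V/def2-TZVP//B3LYP-D3(BJ)/def2-SVP in the gas phase came out 13.6 kcal/mol too high.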